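Which bonds change in `C[Si](C)(C)[C:1](/[CH:3]=[N:2]/C)=[C:8](\C)[CH3:4]>>C[Si](C)(C)/[C:1](=[CH:3]/[NH:2]C)[C:8](C)=[CH2:4]`?

The bond to make is H4-N2, and the bond to break is H4-C4. As drawn, from left to right, this step is a [1,5] sigmatropic shift of hydrogen from a methyl group, cis to the imine carbon and facing the lone pair of nitrogen, to the nitrogen of a 1-azadiene, giving a dienamine.

Start on the left. The reactant is an open chain of four atoms, N2, C3, C1 and C8, with double bonds at C3-N2 and C8-C1 and a single bond at C1-C3 between them. C4 is a methyl carbon attached to C8, and H4 is one of its three hydrogens. A second methyl group also sits on C8. C1 carries a trimethylsilyl group, C3 carries one hydrogen, and N2 carries a methyl group and no hydrogen.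

Now the right side. In the product, N2 is an amine nitrogen holding the former H4, and C4 is a terminal methylene carbon with two hydrogens. Along the chain, C1-C3 rises to a double bond and C4-C8 rises to a double bond, while C3-N2 drops to a single bond and C8-C1 drops to a single bond. N2 is attached to the C1-C3 double bond at C3, and C8-C1 links that double bond to the one at C4-C8.

Throughout this class one molecule becomes another; the two reaction energies told here are taken between the reactant and the product, each at its lowest located minimum, as the product side's energy less the reactant side's; energies, geometries and harmonic frequencies alike come from B3LYP-D3(BJ)/def2-SVP, gas phase; 298.15 K, every species an ideal gas at 1 atm. For this step the calculation gives a reaction energy of -1.8 kcal/mol in electronic energy and of -0.5 kcal/mol in free energy: its correction is +1.3 kcal/mol. The entropy term alone comes to +0.5 kcal/mol: as many molecules leave as entered, and what changes is mostly vibration; the remaining +0.8 kcal/mol of the correction comes from zero-point energy and thermal enthalpy. Taking every class together, over 14,077 computed steps in which one molecule becomes another, none larger than 26 non-hydrogen atoms, the median of the corrections is 0.0 kcal/mol and four in five fall between -1.7 kcal/mol and +2.8 kcal/mol; a step of an unknown class can go by its electronic reaction energy alone, give or take 2.8 kcal/mol. The 71 steps counted for this class have their median correction at +1.2 kcal/mol, and four in five of the corrections lie between +0.7 kcal/mol and +2.0 kcal/mol; this step lies inside that range. The finer rule puts the reaction energy in free energy of a further step of the class at its electronic reaction energy plus 1.2 kcal/mol, margin 0.8 kcal/mol, that range's farthest reach from its median; the two margins come from how far the corrections scatter; the error of the level itself is in neither. This step by the coarser rule: -1.8 kcal/mol unchanged, against -0.5 kcal/mol from the calculation, a gap of 1.3 kcal/mol, inside that rule's margin of 2.8 kcal/mol. The class's rule yields -1.8 kcal/mol plus 1.2 kcal/mol, that is -0.6 kcal/mol, and leaves 0.1 kcal/mol to the computed -0.5 kcal/mol: inside the class's margin of 0.8 kcal/mol; on this step the class's rule is the closer of the two.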